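Let us begin with what the forecaster could see, and what it could not. It had the two structures in front of it, the list of bonds that change, the level of theory and the medium. It had no energy, no length and no bond order from the calculation. You are in the same position for the next few minutes, so read the structures with me.

The step drawn here, read from left to right, is a 1,3-dipolar cycloaddition of a nitrile oxide to an alkene.

Partner A is `C=C[C:9]#[N+:6][O-:2]`, which bears O2, N6 and C9, and partner B is `COC(=O)[C:3]1=[CH:5]CCC1=O`, which bears C3 and C5. What do you see in partner A? A vinyl group sits on C9, C9 is joined to N6, and N6 is joined to O2, with a formal positive charge on N6 and a formal negative charge on O2. And in partner B? A five-membered ring holds the double bond between C3 and C5. C3 carries the ester group and is attached to the ring ketone, while C5 carries one hydrogen. Which bonds must form? C9-C3 forms and O2-C5 forms, so a new five-membered ring closes through C9, N6, O2, C5 and C3.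

Now follow the forecaster. The forecaster judged the ring double bond to be strongly electron poor. It expected that to lower the barrier somewhat. It expected the quaternary centre forming at C3 to raise the barrier a little. The forecaster mistook the carbon end of partner A for the better donor, which in a nitrile oxide is the oxygen end. It thought that the bond to the more substituted C3 might be held back somewhat. The forecaster concluded that C9-C3 would still be the shorter forming bond and O2-C5 the longer one. It expected both forming bonds to stay long at the transition state with the ring only partly built. The forecaster concluded that the transition state would be early.

So what does the calculation say? You find a single imaginary frequency of 410i cm-1 at the saddle point. The path has a single stage. Along the path O2-C5 and C9-C3 change together.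

Take the carbon-carbon contact to begin with. The optimised structure has C9-C3 at 2.24 Å at the transition state. The forecast of 2.20 Å for C9-C3 was 0.04 Å too short, which counts as a hit.

What about the carbon-oxygen contact? The same structure has O2-C5 at 2.10 Å. The forecast of 2.42 Å for O2-C5 was 0.32 Å too long.

For scale, look at the finished ring, which has C9-C3 at 1.52 Å at the product end of the path and O2-C5 at 1.45 Å.

How far have the bonds come at the saddle point? The charges are IAO charges and the bond orders are of Wiberg's kind, in the IAO basis, at B3LYP-D3(BJ)/def2-SVP. The new bonds stand at C9-C3 with a bond order of 0.26 at the transition state and O2-C5 with a bond order of 0.32. The bonds that the partners bring along stand at C9-N6 with a bond order of 2.08, C3-C5 with a bond order of 1.43 and N6-O2 with a bond order of 1.36. The two forming bonds have made 31% of their change in bond order on average. The blind forecast that the transition state would be early holds: the transition state is early.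

That leaves the energy. What follows is electronic energy with zero-point energy at PBE0-D3(BJ)/def2-TZVP on geometries from B3LYP-D3(BJ)/def2-SVP in the gas phase wherever nothing else is named, with each barrier counted from the complex of the two partners. Over the whole step, the calculation arrives at a reaction energy of -29.8 kcal/mol in electronic energy with zero-point energy between the minima at the two ends of the path at PBE0-D3(BJ)/def2-TZVP//B3LYP-D3(BJ)/def2-SVP in the gas phase.

What does it cost to bring the two partners into their transition-state shapes, and what do you get back from their contact? The 21.5 kcal/mol of electronic energy to distort partner A, the 5.8 kcal/mol of electronic energy to distort partner B and the electronic interaction energy of -23.8 kcal/mol between them add up to the barrier of 3.5 kcal/mol in electronic energy above the separated molecules at B3LYP-D3(BJ)/def2-SVP in the gas phase.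

Finally, how high is the climb from the complex? The computed answer is a 15.6 kcal/mol barrier in electronic energy with zero-point energy above the complex of the two partners at PBE0-D3(BJ)/def2-TZVP//B3LYP-D3(BJ)/def2-SVP in the gas phase. The blind forecast of 12.0 kcal/mol for the barrier in electronic energy with zero-point energy above the complex of the two partners at PBE0-D3(BJ)/def2-TZVP//B3LYP-D3(BJ)/def2-SVP in the gas phase was 3.6 kcal/mol too low.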